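Each end of the diketone on the left of `C[C:2](C[C@H:4](C)[C:8](C)=O)=[O:1]>>C[C@@:2]1([O:1][C:8](C)=O)C[C@@H:4]1C` is an acetyl group, with C2 and C8 as its carbonyl carbons. A class here gathers steps in which the same bonds change; in this step a carbon-carbon bond forms, a carbon-oxygen bond forms, a carbon-carbon bond breaks and a carbon-oxygen double bond becomes a single bond; its fellow members are steps that start from one molecule, from two public data sets, recomputed here. For the class it counts which bonds change and which of them share an atom, nothing else in the molecule; no member has more than 10 non-hydrogen atoms. Between these two carbonyl carbons lie a methylene carbon, bonded to C2, and C4, a stereocentre that bears a methyl group and a hydrogen and is bonded directly to C8. O1 is the carbonyl oxygen on C2, and C8 has a carbonyl oxygen of its own, which carries no label. Only the methylene carbon separates C4 from C2 in the reactant. The C4-C2 bond forms and the C4-C8 bond breaks, which takes the acetyl group of C8 off C4. In the same step the C8-O1 bond forms, and C2-O1 drops to a single bond. At the saddle point the reacting atoms C2, C4, C8 and O1 form a ring of four atoms. The product is an acetate ester whose new ring has three carbons: C2, C4 and the methylene carbon. C2 is now a stereocentre bearing a methyl group and the ester oxygen O1, which links it to the carbonyl carbon C8. Counted from the minimum at the reactant end of the path: electronic energies, gas phase, geometries from B3LYP-D3(BJ)/def2-SVP throughout. This step's barrier is 76.3 kcal/mol at B3LYP-D3(BJ)/def2-SVP and 79.5 kcal/mol at ωB97M-V/def2-TZVP: it moves by +3.2 kcal/mol. The class's own record, 119 steps computed alike: a median move of -0.3 kcal/mol, eight of ten from -3.0 kcal/mol to +3.2 kcal/mol: this step lies at the upper edge of that span. A small median move, -0.3 kcal/mol: the allowance is what to mind; the barrier at ωB97M-V/def2-TZVP of a next step computed alike is estimated by its barrier at B3LYP-D3(BJ)/def2-SVP with the class's median added, give or take 3.5 kcal/mol: eight of ten or more of the counted steps lay inside. Taken as it is, this step's barrier at B3LYP-D3(BJ)/def2-SVP misses the one at ωB97M-V/def2-TZVP by 3.2 kcal/mol; with the median added the sum reads 76.0 kcal/mol and misses by 3.5 kcal/mol: within the allowance; for this one step adding the median widens the miss. This step is itself among the 119 steps counted.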